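Note to self on what one barrier number means for this step: `c1c(O)ccc(-c2n3c(c[n:3]cc3nn2)C(=O)Nc2ccc(O)cc2)c1.[CH3:5][Br:1]>>Oc1ccc(cc1)-c1n2c(c[n+:3](cc2C(Nc2ccc(O)cc2)=O)[CH3:5])nn1.[Br-:1]`. N3 sits in the ring between two carbons that each carry one hydrogen, and the amide group sits on the ring carbon one atom beyond one of these neighbours. On the left, N3 has no substituent and no formal charge. C5 carries three hydrogens and Br1, and nothing else. On the right, N3 bears C5 and a formal positive charge, and Br1 stands alone as bromide. So N3-C5 forms and C5-Br1 breaks.

What happens here is a halide displacement at carbon by a pyridine-type ring nitrogen.

Open questions: how high is the saddle point? What happens to that height when the kind of energy changes? From which zero is the count made, and how far apart do the possible zeros lie?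

From here on, the measure is gas-phase electronic energy, from the separate molecules, save where noted. The energies and geometries were produced by OrbMol v2, a neural network potential.

The plain number for this saddle point is a 31.7 kcal/mol barrier, in electronic energy, above the separate molecules. The barrier rests on a single starting conformer.

Now the kind of energy. Treating low modes after Grimme means placing each vibration's entropy between that of a harmonic oscillator and that of a free rotor, nearer the rotor the softer the vibration, while zero-point energy and enthalpy stay harmonic. With that treatment, the computation finds a 43.5 kcal/mol barrier, in free energy (low modes treated after Grimme, 298 K, 1 atm), above the separated molecules. On the scale of free energy, the barrier counted from the isolated molecules stands 11.8 kcal/mol higher than in electronic energy.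

Next, the zero of the count. Two partners offer two candidates: the molecules apart, or the pair once they have come together. The same saddle point also carries a 33.5 kcal/mol barrier, in electronic energy, above the complex of the two partners. From the complex of the two partners the electronic barrier is 1.8 kcal/mol higher than from the isolated molecules. The free-energy counterpart is a 36.2 kcal/mol barrier, in free energy, above the two partners' complex. The potential was built to copy ωB97M-V with def2-TZVPD.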